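In the sulfur partner, `CC(C)(C)/[C:2](C)=[S+:1]/[O-:3]`, all the substituents sit at one end: C2 bears a tert-butyl group and a methyl group and is doubly bonded to S1. S1 holds a formal positive charge and is bonded to O3, which holds a formal negative charge, so C2, S1 and O3 make a chain of three atoms with C2 and O3 at its ends. No hydrogen stands on any of these three atoms. The other partner, `N#C[C:4]#[C:8]C#N`, is an alkyne: C4 and C8 are joined by a triple bond, and each of them carries one cyano group and nothing else. The two alkyne carbons are alike as drawn, and the labels serve to record which of them ends up on which end of the chain.

Joining the ends of the chain to the two alkyne carbons gives `CC(C)(C)[C@@:2]1(C)[S:1][O:3][C:8](C#N)=[C:4]1C#N`. Its ring has five members, in the sequence C2, S1, O3, C8, C4. Two bonds form: C2-C4 closes one side of the ring and O3-C8 closes the other. C2-S1 drops to a single bond, and C4-C8, a triple bond in the alkyne, is drawn as a double bond in the ring. The formal charges on S1 and O3 are gone from the drawing of the product. C2 has become a saturated carbon with four different neighbours, namely the tert-butyl group, the methyl group, S1 and C4, so it is a stereocentre. Both cyano groups stay on C4 and C8 and now stand on the ring double bond. At the transition state the reacting atoms C2, S1, O3, C8 and C4 form a ring of five atoms. What remains to be asked is how high the barrier to this closure stands.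

Each number in a solvent rests on single points at the gas-phase geometries, in electronic energy at B3LYP-D3(BJ)/def2-SVP, and is set against the gas phase; the barrier is counted from the complex of the two partners; up to 0.5 kcal/mol counts as about the same. For the closure of C2-C4 and O3-C8 the calculation finds a barrier of 17.3 kcal/mol in the gas phase. With the conductor-like model, acetonitrile lowers the barrier by 1.7 kcal/mol; toluene lowers it by 1.0 kcal/mol. With SMD, acetonitrile lowers the barrier by 2.1 kcal/mol; toluene lowers it by 0.9 kcal/mol. For each solvent the two continuum models, the conductor-like one and SMD, give barriers within 0.5 kcal/mol of each other. By charge is meant the IAO charge. The labelled atoms are C2, S1 and O3 of the sulfur partner as drawn and the alkyne carbons C4 and C8, and at them C2-C4 and O3-C8 form, C2-S1 drops to a single bond and C4-C8 goes from a triple to a double bond. Signs aside, the labelled atoms bear 0.32 e less charge at the transition state than at the reactant end of the path. In every 100 steps computed alike whose labelled atoms bear over 0.10 e less charge, signs aside, at the transition state, acetonitrile in the conductor-like model lowers the barrier in 31, raises it in 34 and leaves it about the same in 35: this step belongs to the 31 with the lower barrier; in SMD acetonitrile lowers this step's barrier.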